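What has to happen to the bonds in this reaction: `CC(C)O[C:8]1=[CH:3][C@:2](C)([C:7](C)=O)[CH:1]=[CH:4]1>>CC(C)O[C:8]1=[CH:4][C@@H:1]([C:7](C)=O)[C:2](C)=[CH:3]1`?

The bond to be made is C7-C1, and the bond to be broken is C7-C2. As drawn, from left to right, this step is a [1,5]-sigmatropic shift of an acyl group around a cyclopentadiene ring.

Take the reactant atom by atom. Its ring has five carbons, running C8, C3, C2, C1, C4 and back to C8. As drawn, the ring holds two double bonds, one between C8 and C3 and the other between C1 and C4. C2 is the one ring atom outside both double bonds. It is a quaternary stereocentre with four carbon neighbours: the ring atoms C1 and C3, a methyl carbon, and C7. C7 is the carbonyl carbon of an acetyl group, which means it carries a methyl group and a doubly bonded oxygen. C1, C3 and C4 each bear one hydrogen. C8 bears an isopropoxy group, attached through its oxygen, and no hydrogen.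

Now read the changes off the labels. C7-C2 breaks, which detaches the acetyl group from C2. C7-C1 forms, which attaches the same acetyl group to the neighbouring ring atom. Around the ring, C1-C4 drops to a single bond and C2-C3 rises to a double bond. C8-C3 drops to a single bond and C4-C8 rises to a double bond.

In the product, C1 is the new stereocentre, bearing the acetyl group and its hydrogen. C2 now bears only its methyl group outside the ring, as a carbon of a double bond. C3 and C4 each keep their hydrogen, and the isopropoxy group stays on C8.

B3LYP-D3(BJ)/def2-SVP, gas phase, for energies, geometries and harmonic frequencies alike; in this class one molecule passes through the saddle point, and both barriers count from the reactant at its lowest located minimum. Zero-point energy is what a molecule's vibrations keep at absolute zero; a barrier takes in its change from starting point to saddle point. The barrier goes from 21.2 kcal/mol in electronic energy to 20.3 kcal/mol with zero-point energy: by -0.9 kcal/mol. Four in five of 145 counted reactions of the class show a correction from -1.5 kcal/mol to -0.8 kcal/mol, median -1.0 kcal/mol. A margin of 0.5 kcal/mol around the electronic barrier less 1.0 kcal/mol took in at least four in five of these reactions: keep it for a further reaction. 21.2 kcal/mol less 1.0 kcal/mol leaves 20.2 kcal/mol; computed: 20.3 kcal/mol; the gap, 0.1 kcal/mol, lies inside the margin.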